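The bonds to be made and broken in `C=[CH:8][C:3](C)(C(N)[CH:2]=[O:9])[OH:7]>>C=[CH:8][CH:2](C(N)[C:3](C)=[O:7])[OH:9]` are four: C2-C8 and O9-H7 form, C3-C8 and O7-H7 break. A carbon-carbon bond forms, a hydrogen-oxygen bond forms, a carbon-carbon bond breaks, a hydrogen-oxygen bond breaks, a carbon-oxygen single bond becomes a double bond and a carbon-oxygen double bond becomes a single bond: this pattern the step shares with the other members of its class, steps that start from one molecule, all from two public data sets, all recomputed alike. In the steps of one class the same bonds change and the same ones share an atom; the members have at most 10 non-hydrogen atoms. The reactant is an open chain of carbon atoms with two oxygen functions. C3 is a tertiary alcohol carbon: it bears a methyl group, the hydroxyl oxygen O7 with its hydrogen H7, the vinyl carbon C8 and a carbon that carries an amino group. That amino-bearing carbon links C3 to C2, the carbon of an aldehyde group, whose oxygen is O9. C8 bears one hydrogen and is doubly bonded to a terminal methylene carbon. In the step, the vinyl group passes from C3 to C2 and H7 passes from O7 to O9. At the saddle point the reacting atoms form a ring of six atoms: C2, C8, C3, O7, H7 and O9. In the product, C3-O7 rises to a double bond, and C3 is a ketone carbon bearing the methyl group; C2-O9 drops to a single bond, and C2 now bears the hydroxyl group O9-H7, the vinyl carbon C8 and one hydrogen. Counted from the minimum at the reactant end of the path: electronic energies, gas phase, geometries from B3LYP-D3(BJ)/def2-SVP throughout. From M06-2X/def2-TZVP to ωB97M-V/def2-TZVP this step's barrier goes from 57.4 kcal/mol to 57.9 kcal/mol: by +0.5 kcal/mol. The 178 steps of its class computed alike show +0.4 kcal/mol in the median for that change, eight of ten between -0.5 kcal/mol and +2.2 kcal/mol: this step lies inside that span. Between M06-2X/def2-TZVP and ωB97M-V/def2-TZVP the class's median move is small, +0.4 kcal/mol: on a next step of this class computed alike it is the allowance that counts: 1.8 kcal/mol around the barrier at M06-2X/def2-TZVP with the median added, as in eight of ten or more of these steps. Taken as it is, this step's barrier at M06-2X/def2-TZVP misses the one at ωB97M-V/def2-TZVP by 0.5 kcal/mol; the class's median added gives a sum of 57.8 kcal/mol, 0.1 kcal/mol away: within the allowance. This step is one of the 178 steps counted.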